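How far along its path does the saddle point lie when methanol passes two hydrogens to this fluorinated ketone, and does this step go with its class?

Let us start with the drawing: `[CH3:5][OH:8].C[C:6](c1c(F)c(F)c(F)c(F)c1F)=[O:4]>>[CH2:5]=[O:8].C[C@H:6](c1c(F)c(F)c(F)c(F)c1F)[OH:4]`. On the left stands methanol, `[CH3:5][OH:8]`. Its carbon C5 carries three hydrogens, among them H5, and the hydroxyl oxygen O8, which carries H8. Beside it stands the ketone, `C[C:6](=[O:4])c1c(F)c(F)c(F)c(F)c1F`. Its carbonyl carbon C6 is double-bonded to O4 and carries two groups: a methyl group and a pentafluorophenyl ring. That ring has six carbons, and five of them carry a fluorine, so the ring carbon joined to C6 has no fluorine, and both of its neighbours in the ring bear one. On the right stand formaldehyde, `[CH2:5]=[O:8]`, and the alcohol `C[C@@H:6]([OH:4])c1c(F)c(F)c(F)c(F)c1F`, in which C6 carries the former H5, the methyl group, the ring and O4, with the former H8 now on O4.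

As drawn, from left to right, this step is an uncatalysed transfer of two hydrogens from an alcohol to a carbonyl group.

Now read the bonds across the arrow. On the methanol side, H5-C5 breaks and O8-H8 breaks. On the ketone side, H5-C6 forms and H8-O4 forms. Each of the two hydrogens therefore changes partner: H5 passes from carbon to carbon, from C5 to C6, and H8 passes from oxygen to oxygen, from O8 to O4. C5-O8 rises to a double bond, and that is the carbonyl group of formaldehyde. C6-O4 drops to a single bond, and that is the hydroxyl group of the alcohol. Count the neighbours as well: C5 starts with four and ends with three, while C6 starts with three and ends with four. Two bonds form, two break and two change order, and all six changes belong to this one step as drawn. The question to carry along the path is how far the four forming and breaking bonds have come at the saddle point.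

How far a bond has come means the share that it has made of its change in Wiberg bond order between the path's two ends; energies are electronic, at B3LYP-D3(BJ)/def2-SVP, in the gas phase, counted from the complex of the two partners. 34.3 kcal/mol is the barrier, +6.6 kcal/mol the reaction energy. At the saddle point H5-C6 measures 1.35 Å (bond order 0.45), H8-O4 measures 1.16 Å (bond order 0.47), H5-C5 measures 1.33 Å (bond order 0.47) and O8-H8 measures 1.22 Å (bond order 0.40). 52%: so far, on the mean, the four forming and breaking bonds have come at the saddle point; over 93 steps of the class, computed alike, the median is 51%, and the middle eight tenths run from 48% to 53%: this step lies at the upper edge of that span, within a point of its end. Halved at the median of their reaction energies, +5.8 kcal/mol, these steps show a median of 50% at the saddle points of the less uphill half and of 52% in the other half: in this class the bonds have come less far at the saddle points of the less uphill steps; this step is of the more uphill half. Three classes computed alike, in the order of their median reaction energies, each with that median and with the median of how far the bonds have come at its saddle points: a 1,3-dipolar cycloaddition of a carbonyl oxide to an alkene, 66 steps: -52.5 kcal/mol, 21%; a ring closure of an alpha-diazoimine to a 1,2,3-triazole, 70 steps: -21.4 kcal/mol, 20%; this step's class, 93 steps: +5.8 kcal/mol, 51%. In this step's class the bonds have come within 3 points of the class's median in eight of ten or more of the steps: so much to allow for on a next step of the class; less far the less uphill that next step is.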